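How far apart do two kinds of calculation put the barrier of this step, and what do I allow for on a next one like it?

Start with the groups on the reacting atoms in `COC[CH2:7][CH2:2][S@:6](C)=[O:1]>>COC[CH:7]=[CH2:2].C[S:6][OH:1]`. S6 bears a methyl group, O1 and C2, and the drawing specifies its configuration. C2 is a methylene carbon between S6 and C7. C7 is also a methylene carbon: it bears H7, one further hydrogen and a methoxymethyl group. As drawn, from left to right, this step is a sulfoxide syn elimination.

The reactant is one open-chain molecule with a sulfoxide at one end and a methyl ether at the other. From the sulfur the chain runs through S6, C2, C7 and a further methylene carbon to the ether oxygen and its methyl group. The products are two molecules, the alkene `C=CCOC`, which is allyl methyl ether, and the small sulfur compound `CSO`, which is methanesulfenic acid. No bond changes within the methoxymethyl group or at the methyl group on sulfur.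

Now to the reacting atoms. Along the bonds of the reactant, the path from O1 to H7 runs through S6, C2 and C7. H7-C7 breaks and H7-O1 forms, so H7 passes from carbon to oxygen. O1, drawn doubly bonded to S6 in the reactant, ends with single bonds to S6 and the former H7. C2-S6 breaks, which separates the sulfur from the chain and leaves S6 with its methyl group and O1. C7-C2 rises to a double bond: C2 is now a terminal methylene, and C7 bears one hydrogen and the methoxymethyl group.

Gas phase, electronic energies, barriers from the reactant at its lowest located minimum; the geometries come from B3LYP-D3(BJ)/def2-SVP. At B3LYP-D3(BJ)/def2-SVP this step's barrier is 25.5 kcal/mol, at ωB97M-V/def2-TZVP 38.0 kcal/mol: a move by +12.5 kcal/mol. Its class, 62 steps computed alike, has a median of +12.1 kcal/mol for that change, with eight of ten from +10.2 kcal/mol to +13.9 kcal/mol: this step lies inside that span. In eight of ten or more of these steps the class's median, added to the barrier at B3LYP-D3(BJ)/def2-SVP, gave the barrier at ωB97M-V/def2-TZVP to within 1.9 kcal/mol: on a next step of the class computed alike allow for that much. For this step the sum is 37.6 kcal/mol and the barrier at ωB97M-V/def2-TZVP 38.0 kcal/mol: 0.4 kcal/mol apart, within the allowance; taken as it is, the barrier at B3LYP-D3(BJ)/def2-SVP misses that at ωB97M-V/def2-TZVP by 12.5 kcal/mol; this step is one of the 62 steps counted.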